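Two bonds have to form in `C[c:11]1[n:8][cH:2][cH:5][n:3][n:10]1.C[Se][CH:1]=[CH2:9]>>C[Se][C@@H:1]1[C@:11]2(C)[N:8]=[CH:2][C@@H:5]([N:3]=[N:10]2)[CH2:9]1`: C11-C1 and C5-C9. No bond has to break outright, and every other change on the way to the product is a change of bond order. The six-membered ring of `C[c:11]1[n:8][cH:2][cH:5][n:3][n:10]1` holds three nitrogens, N3, N8 and N10, and three carbons, C2, C5 and C11, with a methyl group on C11 and a hydrogen on each of C2 and C5. N3 and N10 are neighbours, while N8 stands alone between C11 and C2. C11 and C5 stand opposite each other in the ring, three bonds apart along either side, so a two-carbon unit can bridge them. That unit comes from `[CH2:9]=[CH:1][Se]C`, in which a methylselanyl group stands on C1 of the C1-C9 double bond and C9 is a bare methylene end. The new bonds join C1 to C11, the ring carbon with the methyl group, and C9 to C5, the ring carbon with a hydrogen next to N3. In the product C11 carries the methyl group, N8, N10 and C1, and C5 carries a hydrogen, C2, N3 and C9. The two ring bonds at C11 and the two ring bonds at C5 drop to single bonds, which leaves N8-C2 and N10-N3 to rise to double bonds, and C1-C9 drops to a single bond. The product is a bicycle with three two-atom bridges between C11 and C5: N8 and C2, N10 and N3, C1 and C9. Each pair of bridges closes a six-membered ring, and C1, C5 and C11 are stereocentres as drawn.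

Each number in a solvent rests on single points at the gas-phase geometries, in electronic energy at B3LYP-D3(BJ)/def2-SVP, and is set against the gas phase; the barrier is counted from the complex of the two partners; up to 0.5 kcal/mol counts as about the same. For this addition the calculation finds a barrier of 25.2 kcal/mol in the gas phase. In acetonitrile the conductor-like model lowers the barrier by 0.9 kcal/mol and SMD lowers it by 1.0 kcal/mol. In toluene the conductor-like model lowers the barrier by 0.5 kcal/mol and SMD lowers it by 0.1 kcal/mol: both count as about the same as in the gas phase. Acetonitrile and toluene leave the barrier about where the other does, 0.4 kcal/mol apart, both in the conductor-like model. Charges are IAO charges. The labelled atoms are the ring atoms C11, N8, C2, C5, N3 and N10 and the two alkene carbons C1 and C9, and the bonds that change at them are C11-C1 and C5-C9, which form, C1-C9, C11-N10, N3-C5, C11-N8 and C2-C5, which drop to single bonds, and N10-N3 and N8-C2, which rise to double bonds. At the transition state the labelled atoms bear about as much charge, signs aside, as at the reactant end of the path. Take 100 steps computed alike whose labelled atoms bear about as much charge, signs aside, at the transition state: acetonitrile in the conductor-like model lowers the barrier in 51 of them, leaves it about the same in 33 and raises it in 16; this step is among the 51 with the lower barrier; in SMD acetonitrile lowers this step's barrier.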